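`C=[C:4]1[C-:1]=[C:7](C)[NH2+:5]1`

The drawn reactant is a ring of four atoms. C4 carries a methylene group through a double bond, and C7 carries a methyl group. N5 bears two hydrogens and the formal positive charge. C1 stands between C4 and C7, is joined to C7 by a double bond, bears no group at all and holds the formal negative charge. N5 closes the ring, bonded to both C4 and C7.

The step is `C=[C:4]1[C-:1]=[C:7](C)[NH2+:5]1>>C=[C:4]=[C:1]=[C:7](C)[NH2:5]`.

As drawn, N5-C4 breaks and C1-C4 rises to a double bond. Breaking N5-C4 opens the ring, so its atoms become part of an open chain. That chain runs from the methylene end through C4 and C1 to C7, with three double bonds in a row. C7 keeps its methyl group and now also carries the amino group, which holds N5. The two formal charges of the reactant stand on N5 and C1, and the product as drawn has none.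

What are the length and the bond order of N5-C4 near the reactant end of the stretch in which the bonds change, and what energy does the molecule have there? What follows is electronic energy at B3LYP-D3(BJ)/def2-SVP in the gas phase wherever nothing else is named, with each barrier counted from the minimum at the reactant end of the path. By bond order is meant the Wiberg bond order in the IAO basis, by charge the IAO charge. 2% into the stretch of the path in which the bonds change, the electronic energy at B3LYP-D3(BJ)/def2-SVP in the gas phase stands at 0.6 kcal/mol above the minimum at the reactant end of the path; N5-C4 is 1.61 Å long (bond order 0.80).

How many stages does the path have? The path has a single stage.

Where on that path does the transition state lie, and how high is it? The transition state lies at 31% of the stretch of the path in which the bonds change, and judged by how far the bond changes have come, the transition state is early. The calculation puts the climb at a barrier of 3.2 kcal/mol in electronic energy above the minimum at the reactant end of the path at B3LYP-D3(BJ)/def2-SVP in the gas phase, and beside it stands a barrier of 5.6 kcal/mol in electronic energy above the minimum at the reactant end of the path at ωB97M-V/def2-TZVP//B3LYP-D3(BJ)/def2-SVP in the gas phase.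

At what point of the stretch does the breaking ring bond reach the midpoint of its change? N5-C4 is half changed at 43% of the stretch of the path in which the bonds change.

What do the length and the bond order of N5-C4 look like on the product side of the transition state, and how much energy separates the two ends of the path? 78% into the stretch of the path in which the bonds change, the electronic energy at B3LYP-D3(BJ)/def2-SVP in the gas phase stands at 4.5 kcal/mol below the minimum at the reactant end of the path; N5-C4 is 2.17 Å long (bond order 0.17). The point at 78% of that stretch is not the path's end: its energy stands 54.7 kcal/mol above the minimum at the product end of the path. The step as a whole has a reaction energy of -59.2 kcal/mol in electronic energy between the minima at the two ends of the path at B3LYP-D3(BJ)/def2-SVP in the gas phase.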